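`C[C@@H]1[C@@H](CO)[C@H:4]2[CH:9]=[CH:3][C@@H:5]1[N:1]=[N:6]2>>C[C@@H]1[C@@H](CO)[CH:4]=[CH:9][CH:3]=[CH:5]1.[N:1]#[N:6]`

`C[C@@H]1[C@@H](C=O)[C@H:4]2[CH:9]=[CH:3][C@@H:5]1[N:1]=[N:6]2>>C[C@@H]1[C@@H](C=O)[CH:4]=[CH:9][CH:3]=[CH:5]1.[N:1]#[N:6]`

Each of the two reactions drawn here, read from left to right, is a retro-Diels-Alder loss of dinitrogen from the bridged adduct of an azine and an alkene or allene.

The single change between the two structures is one group on a saturated ring carbon: the hydroxymethyl member carries a hydroxymethyl group there, and the formyl member carries a formyl group. Each reactant is a bridged bicycle with C4 and C5 as its bridgeheads. Three bridges of two atoms each link them: the two nitrogens N1 and N6, joined by a double bond; the alkene carbons C9 and C3; and two saturated carbons. One saturated carbon is bonded to C4 and bears the varied group, while the other is bonded to C5 and bears a methyl group. In both reactions the C5-N1 and N6-C4 bonds break, and no bond forms between atoms that were unconnected. C5-C3 rises to a double bond, C4-C9 rises to a double bond, C9-C3 drops to a single bond, and N1-N6 becomes a triple bond. The varied group stands next to C4, an atom that loses a bond, and the ring carbon bearing it neither gains nor loses one. The products are dinitrogen and a six-membered carbocycle with a conjugated diene running from C4 through C9 and C3 to C5, and the methyl and varied groups stay on its two saturated carbons.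

Either member's barrier starts from the reactant at its lowest located minimum; two barriers that lie 1.0 kcal/mol or less apart count as too close to call; both media use one set of geometries, optimised in the gas phase; all barriers here are electronic energies from one level, B3LYP-D3(BJ)/def2-SVP.

For the hydroxymethyl member the barrier in the gas phase is 8.0 kcal/mol, for the formyl member it is 6.4 kcal/mol: the two lie 1.6 kcal/mol apart, and the formyl member has the lower barrier.

In a conductor-like polarizable continuum model of toluene one finds a barrier of 8.5 kcal/mol for the hydroxymethyl member and of 7.5 kcal/mol for the formyl member: 1.0 kcal/mol apart, and so too close to call.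

The barriers move by +0.5 kcal/mol for the hydroxymethyl member and by +1.1 kcal/mol for the formyl member between the gas phase and the conductor-like model of toluene; taken as the formyl member's barrier less the hydroxymethyl member's, the gap is -1.6 kcal/mol in the gas phase and -1.0 kcal/mol in the conductor-like model of toluene, a move of 0.6 kcal/mol.

Across 416 counted pairs of 385 reactions in this class, barriers move by 1.0 kcal/mol in the median, gaps by 0.1 kcal/mol, each taken without its sign; in eight of ten pairs the gap moves by 0.2 kcal/mol at most; of the 71 pairs whose gap is called in the gas phase, the order in the conductor-like model of toluene is the same in 58, the reverse in none and too close to call in 13; this pair is among those counted.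

For a further pair of this class, the gap in the gas phase stands for the gap in the conductor-like model of toluene, give or take 0.2 kcal/mol in eight cases of ten; against a gap's 0.1 kcal/mol, a barrier's own median move is 1.0 kcal/mol: twice as much or more; these numbers are on the change of medium alone, not on how true the continuum model is.

For this pair the gap's move is 0.6 kcal/mol: beyond the 0.2 kcal/mol that covers eight cases of ten; the pair's order, called in the gas phase, comes too close to call in the conductor-like model of toluene.

How often such an estimate holds was counted on some computed cases of the class; for further cases it may hold less often.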